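Take the ring of five reacting atoms at the saddle point of `CC(C)/[CH:7]=[S+:8]/[O-:5].C[C:6](CC#N)=[CH2:3]>>CC(C)[C@@H:7]1[S:8][O:5][C@@:6](C)(CC#N)[CH2:3]1`: C7, S8, O5, C6 and C3. What can you read off the drawn structures? In the molecule on the left, C7 carries the isopropyl group and is double-bonded to S8, and S8 carries O5. In the alkene, C3 is the methylene end, and C6 carries a methyl group and the cyanomethyl group. Which bonds must form? Two of them: C7-C3 and O5-C6. C3-C6 drops to a single bond, and so does C7-S8. Now walk round the product, `CC(C)[C@H:7]1[CH2:3][C@:6](C)(CC#N)[O:5][S:8]1`: you go from C7 to S8, S8 to O5, O5 to C6, C6 to C3, and C3 back to C7.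

As drawn, from left to right, this step is a 1,3-dipolar cycloaddition of a sulfine (a thiocarbonyl oxide) to an alkene. This sulfine has two forms, and this step starts from the one with the larger group on carbon across from the oxygen; its barrier and reaction energy count from that form alone.

Where do the energies come from? The saddle point and the minima on both sides were optimised at B3LYP-D3(BJ)/def2-SVP, and every other level you meet here is a single point on those geometries. So two questions are open for you. How high is the barrier at each level? And how far does each level stand from the level of the geometry?

You need one convention before any energy: unless something else is named, barriers are counted from the separated molecules and given in electronic energy, in the gas phase, at B3LYP-D3(BJ)/def2-SVP.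

Begin with the barrier at the level of the geometry, where the calculation gives a 3.9 kcal/mol barrier at B3LYP-D3(BJ)/def2-SVP in the gas phase, in electronic energy, above the separated molecules. With the functional kept and the basis set changed, the calculation on the same geometries comes to a 4.5 kcal/mol barrier at B3LYP-D3(BJ)/6-31G(d)//B3LYP-D3(BJ)/def2-SVP in the gas phase, in electronic energy, above the separated molecules. Go back to the first basis set and take another functional, and you have a 9.1 kcal/mol barrier at ωB97X-D/def2-SVP//B3LYP-D3(BJ)/def2-SVP in the gas phase, in electronic energy, above the separated molecules. The remaining two levels share one basis set. The first of them yields a 14.8 kcal/mol barrier at M06-2X/def2-TZVP//B3LYP-D3(BJ)/def2-SVP in the gas phase, in electronic energy, above the separated molecules. The second yields a 15.0 kcal/mol barrier at ωB97M-V/def2-TZVP//B3LYP-D3(BJ)/def2-SVP in the gas phase, in electronic energy, above the separated molecules.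

What about the energy of the whole step? Take the levels in the same order. You start from a -48.7 kcal/mol reaction energy at B3LYP-D3(BJ)/def2-SVP in the gas phase, in electronic energy, between the separate, relaxed molecules of the two sides. Next comes a -47.4 kcal/mol reaction energy at B3LYP-D3(BJ)/6-31G(d)//B3LYP-D3(BJ)/def2-SVP in the gas phase, in electronic energy, between the separate, relaxed molecules of the two sides. The third level gives a -54.0 kcal/mol reaction energy at ωB97X-D/def2-SVP//B3LYP-D3(BJ)/def2-SVP in the gas phase, in electronic energy, between the separate, relaxed molecules of the two sides. The fourth gives a -40.3 kcal/mol reaction energy at M06-2X/def2-TZVP//B3LYP-D3(BJ)/def2-SVP in the gas phase, in electronic energy, between the separate, relaxed molecules of the two sides. The fifth gives a -40.0 kcal/mol reaction energy at ωB97M-V/def2-TZVP//B3LYP-D3(BJ)/def2-SVP in the gas phase, in electronic energy, between the separate, relaxed molecules of the two sides.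

Now return to the barrier and set each level against the level of the geometry. Take the change of basis set: in electronic energy in the gas phase, the change from B3LYP-D3(BJ)/def2-SVP to B3LYP-D3(BJ)/6-31G(d)//B3LYP-D3(BJ)/def2-SVP moves the barrier, counted from the separated molecules, by 0.6 kcal/mol: the two values count as about the same. For the change of functional on the first basis set, in electronic energy in the gas phase, the change from B3LYP-D3(BJ)/def2-SVP to ωB97X-D/def2-SVP//B3LYP-D3(BJ)/def2-SVP raises the barrier, counted from the separated molecules, by 5.2 kcal/mol. For the fourth level, in electronic energy in the gas phase, the change from B3LYP-D3(BJ)/def2-SVP to M06-2X/def2-TZVP//B3LYP-D3(BJ)/def2-SVP raises the barrier, counted from the separated molecules, by 10.9 kcal/mol. And for the fifth, in electronic energy in the gas phase, the change from B3LYP-D3(BJ)/def2-SVP to ωB97M-V/def2-TZVP//B3LYP-D3(BJ)/def2-SVP raises the barrier, counted from the separated molecules, by 11.1 kcal/mol.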